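In `COC[C:1]1=[C:8](Cl)[C:2](=[O:10])[C:9](=[O:6])[O:5]1>>COC[C:1]([C:8](Cl)=[C:2]=[O:10])=[O:5].[C-:9]#[O+:6]`, a methoxymethyl group sits on C1 and a chlorine atom on C8, and these two carbons share the ring double bond. As drawn, from left to right, this step is a loss of carbon monoxide from a furan-2,3-dione to an alpha-oxoketene. The reactant is a five-membered ring of four carbons and one oxygen. The ring oxygen O5 links C1 to C9. C9 carries the carbonyl oxygen O6 and is bonded to C2, which carries the carbonyl oxygen O10 and is bonded in turn to C8. Two molecules stand on the product side. One is `COC[C:1](=[O:5])[C:8](Cl)=[C:2]=[O:10]`, the alpha-oxoketene: an open chain in which the ketone carbon C1, double-bonded to O5, is joined through C8 to the ketene carbon C2, and C2 carries O10. The other is `[C-:9]#[O+:6]`, carbon monoxide, made up of C9 and O6, with a formal negative charge on C9 and a formal positive charge on O6. Two bonds break, O5-C9 and C9-C2. No new bond joins two atoms that were apart in the reactant. O5-C1 rises to a double bond, C2-C8 rises to a double bond, and C8-C1 drops to a single bond. C9-O6, drawn double in the reactant, is drawn triple in carbon monoxide. Reaction energies are differences between the separate, relaxed molecules of the two sides; both levels are run on one set of geometries, from B3LYP-D3(BJ)/def2-SVP; the comparison is of electronic energies in the gas phase. This step's reaction energy is 16.4 kcal/mol at B3LYP/def2-SVP and 19.5 kcal/mol at B3LYP-D3(BJ)/def2-SVP; that is a shift of +3.1 kcal/mol. Among the 350 steps counted for this class, shifts run from +2.6 kcal/mol to +3.2 kcal/mol in eight cases of ten, with a median of +3.0 kcal/mol; among those counted, this step lies inside that span. On a further step of the class, add 3.0 kcal/mol to its reaction energy at B3LYP/def2-SVP to estimate the one at B3LYP-D3(BJ)/def2-SVP, usually to within 0.4 kcal/mol (how far the span above reaches from its median); that margin is on the change of level alone. Applied to this step, the rule turns 16.4 kcal/mol into 19.4 kcal/mol (plus 3.0 kcal/mol); at B3LYP-D3(BJ)/def2-SVP the calculation gives 19.5 kcal/mol; the difference, 0.1 kcal/mol, is inside the margin.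

How often such an estimate holds was counted on some computed cases of the class; for further cases it may hold less often.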